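`[CH2:6]=[O+:7][O-:9].COC(=O)[C:4](NC(C)=O)=[CH2:5]>>COC(=O)[C:4]1(NC(C)=O)[CH2:6][O:7][O:9][CH2:5]1`

`[CH2:6]=[O+:7][O-:9].COC(=O)[C:4](SC)=[CH2:5]>>COC(=O)[C:4]1(SC)[CH2:6][O:7][O:9][CH2:5]1`

The two reactions shown share their class: either one, taken from left to right as drawn, is a 1,3-dipolar cycloaddition of a carbonyl oxide to an alkene.

The one change between the two structures is the group on C4: an acetamido group in the acetamido member, a methylthio group in the methylthio member. On the left-hand side of each reaction stand two separate molecules. One is the carbonyl oxide, a chain of C6, O7 and O9 with a positive formal charge on O7 and a negative one on O9. The other is an alkene with its double bond between C4 and C5; C4 also bears a methoxycarbonyl group, and C5 is a methylene end. On the right-hand side stands one molecule, a five-membered ring of C4, C6, O7, O9 and C5, with O7 and O9 bonded to each other. In both members the right-hand side has two new bonds, C6-C4 and O9-C5. C6-O7 drops to a single bond, C4-C5 drops to a single bond, and the two formal charges are gone. The changed group sits directly on C4, an atom whose bonds change: an alkene carbon on the left-hand side, a ring carbon on the right-hand side. It is attached through nitrogen in the acetamido member and through sulfur in the methylthio member.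

For both members the reaction energy is taken between the separate, relaxed molecules of the two sides, right-hand side less left-hand side; the same structures, those optimised at B3LYP-D3(BJ)/def2-SVP, are used at both levels; a difference of 1.0 kcal/mol or less is too close to call; above that, the lower reaction energy is the more negative or less positive one; only the level changes; the reaction energies stay electronic and in the gas phase.

For the reaction energy at M06-2X/def2-TZVP the calculation returns -62.7 kcal/mol for the acetamido member and -66.7 kcal/mol for the methylthio member; the difference comes to 4.0 kcal/mol, and the lower value belongs to the methylthio member.

At ωB97M-V/def2-TZVP, -63.5 kcal/mol is computed as the reaction energy of the acetamido member, -67.3 kcal/mol as that of the methylthio member; the difference comes to 3.8 kcal/mol, and the lower value belongs to the methylthio member.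

On paper, the methylthio member's reaction forwards and the acetamido member's backwards add up to an exchange, whose energy is the methylthio member's reaction energy less the acetamido member's.

The step from M06-2X/def2-TZVP to ωB97M-V/def2-TZVP changes the reaction energy of the acetamido member by -0.8 kcal/mol and that of the methylthio member by -0.6 kcal/mol; with its sign, the difference is -4.0 kcal/mol before and -3.8 kcal/mol after the change, 0.2 kcal/mol apart.

The count for this class covers 196 pairs built from 175 reactions: by size, reaction energies shift by 0.3 kcal/mol in the median and differences change by 0.3 kcal/mol; eight in ten differences change by no more than 0.5 kcal/mol; for the 128 pairs that can be ranked at M06-2X/def2-TZVP, the ranking at ωB97M-V/def2-TZVP is the same in 121, reversed in none and too close to call in 7; this pair was itself counted.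

For one more pair from the class, the difference at ωB97M-V/def2-TZVP can be put equal to the one at M06-2X/def2-TZVP, a rule that is off by 0.5 kcal/mol or less eight times out of ten; the lower member stays the lower in 121 of 128 pairs that can be ranked; for a single reaction energy the median shift, 0.3 kcal/mol, is not above the 0.3 kcal/mol by which a difference changes; whether either level is right in itself, these counts do not say.

Held against that rule, this pair's difference changes by 0.2 kcal/mol, within the rule's 0.5 kcal/mol; the ranking is the same both times: the methylthio member lies lower at M06-2X/def2-TZVP and at ωB97M-V/def2-TZVP.

How often such an estimate holds was counted on some computed cases of the class; for further cases it may hold less often.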